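Student: How high is the barrier when the methyl group of `CC(C)[N+:7]([CH3:8])(N)[O-:5]` moves from nitrogen to oxygen, and what does the transition state look like?

Tutor: Let us begin where a forecaster began who saw nothing but the drawn structures. The forecaster thought at once of a methyl group that shifts from the positively charged nitrogen of an amine oxide onto the neighbouring oxygen. Let me lay out the atoms, so that you can follow that reasoning. In the reactant N7 carries four groups: an isopropyl group, an amino group, the methyl carbon C8 and the negatively charged oxygen O5. In the product `[CH3:8][O:5][N:7](N)C(C)C` N7 is neutral and keeps three of them, while the methyl carbon is bonded to oxygen. The C8-N7 bond breaks and the C8-O5 bond forms, and N7 and O5 stay joined throughout.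

Now the reasoning. The forecaster pictured a tight bridged arrangement of three atoms, and it expected C8 to be bound partly to N7 and partly to O5. The forecaster judged such a shift of a saturated carbon to be electronically unfavourable, so it expected a climb above that of a polar substitution. The forecaster reasoned that the lone pair of the amino group could help N7 to let the methyl group go. It thought that this should take something off the barrier of a plain trialkylamine oxide. On the look of the saddle point, the forecaster argued that the bridged geometry should force the two partial bonds to comparable lengths, so it expected a central transition state. The forecaster also expected C8-N7 to be the longer of the two partial bonds, since it thought that the bond to nitrogen would be longer at rest and that the methyl group would be drawn toward the oxygen.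

Let us go through the calculation in the same order that a mind takes, geometry before energy. The bond to be given up starts with a C8-N7 distance of 1.50 Å at the reactant end of the path, and the optimised saddle point has a C8-N7 distance of 1.76 Å at the transition state. The forecast of 2.05 Å for C8-N7 was 0.29 Å too long. On the oxygen side the same structure shows a C8-O5 distance of 1.86 Å, on the way to a C8-O5 distance of 1.41 Å at the product end of the path. For this bond, the blind forecast of 1.95 Å for C8-O5 at the transition state was 0.09 Å too long, which counts as a hit. The guess that C8-N7 would be the longer of the two partial bonds does not hold: it is the shorter.

Lengths alone do not tell how far a bond has changed, and for that we turn to bond orders. A word on what they mean here: the bond orders are of Wiberg's kind, in the IAO basis and the charges are IAO charges, at B3LYP-D3(BJ)/def2-SVP. At the saddle point the methyl carbon keeps a C8-N7 bond order of 0.53 at the transition state and has a C8-O5 bond order of 0.41. Counted as progress, C8-N7 has made 43% of its change in bond order, and C8-O5 has made 38% of its change in bond order. Over both bonds, the two forming and breaking bonds have made 40% of their change in bond order on average. As to where the saddle point lies on the path, the blind forecast that the transition state would be central holds: this is a central transition state.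

That leaves your question about the height. For the energies, the level is ωB97M-V/def2-TZVP//B3LYP-D3(BJ)/def2-SVP in the gas phase and the energies are given in electronic energy, unless something else is named; a barrier is counted from the minimum at the reactant end of the path. The computed path leads over a barrier in electronic energy above the minimum at the reactant end of the path at ωB97M-V/def2-TZVP//B3LYP-D3(BJ)/def2-SVP in the gas phase that comes to 61.5 kcal/mol. Set against that number, the blind forecast of 48.0 kcal/mol for the barrier in electronic energy above the minimum at the reactant end of the path at ωB97M-V/def2-TZVP//B3LYP-D3(BJ)/def2-SVP in the gas phase was 13.5 kcal/mol too low.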